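How do these two molecules join into one ring, and how high is the climb on the way there?

Start with the groups in the drawing: `CC[N+:6](=[CH2:8])[O-:1].CC(=O)OCC[C:9]#[CH:4]>>CC[N:6]1[CH2:8][C:9](CCOC(C)=O)=[CH:4][O:1]1`. Partner A is `[CH2:8]=[N+:6]([O-:1])CC`, which bears O1, N6 and C8, and partner B is `[CH:4]#[C:9]CCOC(C)=O`, which bears C4 and C9. In partner A, N6 carries the ethyl group and the positive formal charge, O1 carries the negative formal charge, and C8 is a methylene end, double-bonded to N6. In partner B, C4 is the terminal alkyne carbon with its single hydrogen. C9 is the internal alkyne carbon, and it carries a chain of two methylene groups that ends in the ester group.

As drawn, from left to right, this step is a 1,3-dipolar cycloaddition of a nitrone to an alkyne.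

Two bonds form, C8-C9 and O1-C4. C8-N6 drops to a single bond, and the triple bond C9-C4 ends as a double bond. The product holds a ring of five atoms: N6, C8, C9, C4 and O1.

Before any numbers, what would one expect from these structures? The forecaster reasoned that the larger orbital coefficient of the alkyne would sit on the terminal C4. That should favour a union of C8 with C4. The forecaster thought the drawn union of C8 with C9 would be a mismatch. It expected the chain on C9 to obstruct the approach of C8. Both effects should add to the barrier. The forecaster expected the oxygen to reach the accessible C4 early. It expected the C8-C9 bond to lag. The forecaster assumed a carbon-oxygen bond to be intrinsically shorter than a carbon-carbon bond. It expected the O1-C4 distance to be the shorter of the two and that bond to be the more advanced.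

So how long are the two new bonds at the top of the climb? The optimised structure has C8-C9 at 2.17 Å and O1-C4 at 2.11 Å at the transition state. For the carbon-carbon distance, the forecast of 2.30 Å for C8-C9 came out 0.13 Å too long, which counts as a hit. The forecast of 2.15 Å for O1-C4 came out 0.04 Å too long, which counts as a hit.

Now a measure for the bonds: by bond order is meant the Wiberg bond order in the IAO basis, by charge the IAO charge, at B3LYP-D3(BJ)/def2-SVP. How far has each new bond come? C8-C9 has made 35% of its change in bond order at the transition state, and O1-C4 has made 30% of its change in bond order. The bond order of C8-C9 at the transition state, 0.35, and that of O1-C4, 0.33, are about the same. The blind forecast that O1-C4 would be further along than C8-C9 at the transition state stays open: the calculation does not settle it. The bonds already present in the partners show C8-N6 with a bond order of 1.40 at the transition state, C9-C4 with a bond order of 2.48 and N6-O1 with a bond order of 1.23. Along the path the bonds change in one stage. Where does that place the saddle point between the two ends? On average the two forming bonds stand at 32% of their change in bond order at the transition state, and the transition state is early.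

Which partner gives electrons on the way up? Partner A has given up 0.03 e of charge at the transition state, and partner B has taken up 0.03 e of charge at the transition state. The frontier orbitals of the separate partners speak to the same question: the gap from the HOMO of partner B to the LUMO of partner A at B3LYP-D3(BJ)/def2-SVP, 6.7 eV, is larger than the gap from the HOMO of partner A to the LUMO of partner B at B3LYP-D3(BJ)/def2-SVP, 6.2 eV.

That leaves the height of the climb, and a convention comes with it: unless the sentence names something else, read every energy as electronic energy at B3LYP-D3(BJ)/def2-TZVP on geometries from B3LYP-D3(BJ)/def2-SVP in the gas phase and every barrier as measured from the complex of the two partners. The calculation gives a barrier that comes to 19.3 kcal/mol above the complex of the two partners, in electronic energy at B3LYP-D3(BJ)/def2-TZVP//B3LYP-D3(BJ)/def2-SVP in the gas phase. As to that height, the blind forecast of 17.0 kcal/mol for the barrier in electronic energy above the complex of the two partners at B3LYP-D3(BJ)/def2-TZVP//B3LYP-D3(BJ)/def2-SVP in the gas phase came out 2.3 kcal/mol too low. Past the transition state the path runs down to the ring, and the step ends with a reaction energy that comes to -35.6 kcal/mol between the minima at the two ends of the path, in electronic energy at B3LYP-D3(BJ)/def2-TZVP//B3LYP-D3(BJ)/def2-SVP in the gas phase.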